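As drawn in `C[N+:4](C)([O-:9])[CH2:7]/[CH:2]=[CH:1]/c1ccccn1>>C[N:4](C)[O:9][C@H:1](c1ccccn1)[CH:2]=[CH2:7]`, N4 bears two methyl groups and the oxide oxygen O9, and C1 bears one hydrogen and a pyridine ring, bonded through the ring carbon next to the ring nitrogen. The step drawn here, read from left to right, is a [2,3]-Meisenheimer rearrangement of an allylic amine oxide. In the reactant `C[N+:4](C)([O-:9])[CH2:7]/[CH:2]=[CH:1]/c1ccccn1`, N4 carries the formal positive charge and O9 the formal negative charge. The fourth substituent on N4 is the methylene carbon C7, which is joined to C2, and C2 is joined to C1 by a double bond drawn trans. In the product `[CH2:7]=[CH:2][C@H:1]([O:9][N:4](C)C)c1ccccn1`, N4 and O9 carry no formal charge. The new C1-O9 bond forms at the end of the three-carbon chain that bears the pyridine ring, and the C7-N4 bond breaks at the other end. C1-C2 drops to a single bond and C2-C7 rises to a double bond, which makes C7 a terminal methylene group. C1 is now a stereocentre with four different substituents, namely O9, the pyridine ring, C2 and hydrogen, and the product is drawn with one configuration there. Barriers are heights above the reactant at its lowest located minimum; one level serves throughout, B3LYP-D3(BJ)/def2-SVP, and the energies are electronic; the geometries are those optimised in the gas phase, and a solvent model enters by single-point energies on them. In the gas phase this step's barrier is 9.4 kcal/mol; in a conductor-like polarizable continuum model of toluene it is 11.9 kcal/mol; that makes a shift of +2.5 kcal/mol. Taking the 45 counted steps of the class together, the median shift of the barrier is +2.4 kcal/mol; eight of ten lie between +1.0 kcal/mol and +3.2 kcal/mol; this step belongs to those counted and lies within that span. Should a further step of the class come up, its barrier in the gas phase plus 2.4 kcal/mol stands for the one in the conductor-like model of toluene, the margin being 1.4 kcal/mol, the farthest that the span runs from its median; what the margin covers is the shift's spread among the counted steps, not a model's error; the margin of this class is larger than half of its median shift (1.4 kcal/mol against 2.4 kcal/mol): in eight of ten counted steps the barrier shifts the same way, by +1.0 kcal/mol at one end and +3.2 kcal/mol at the other. For the step at hand, 9.4 kcal/mol plus 2.4 kcal/mol gives 11.8 kcal/mol; the barrier computed in the conductor-like model of toluene is 11.9 kcal/mol; the gap, 0.1 kcal/mol, lies inside the margin; without the 2.4 kcal/mol of the rule the gap is 2.5 kcal/mol. B3LYP-D3(BJ)/def2-SVP puts this step's gas-phase barrier too low: on the same geometries ωB97M-V/def2-TZVP gives 21.1 kcal/mol.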